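A: The bonds to be made and broken can be read straight from the reaction: `O=[N+]([O-])c1cccc([C@H:7]2[CH:2]=[CH:9][CH:3]=[CH:6]2)c1>>O=[N+]([O-])c1cccc([C:7]2=[CH:2][CH:9]=[CH:3][CH2:6]2)c1`. H7-C7 breaks and H7-C6 forms, so one bond to hydrogen is lost and one is made.

B: Which carbons are those in the reactant?

A: Both belong to a five-membered carbon ring, and they are direct neighbours in it. C7 carries H7 and the aryl ring, and it is also bonded to C2 and to C6. It is the one ring atom with no double bond in the reactant.

B: Where are the double bonds, then?

A: They lie between C2 and C9 and between C3 and C6, and C9-C3 is the single bond that links them.

B: What happens to that arrangement once the former H7 is bonded to C6?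

A: C6 then carries two hydrogens and has no double bond, so C3-C6 drops to a single bond. C7 has lost its hydrogen, and C7-C2 rises to a double bond. C2-C9 drops to a single bond, and C9-C3 rises to a double bond.

B: So four bonds change their order in addition to the two that are made and broken?

A: Yes, four, all in the same step. The product again has two double bonds in the ring, now C7-C2 and C9-C3, and C2-C9 is the single bond between them.

B: Does the ring itself open?

A: It stays five-membered, with the same carbons in it. H7 passes between two neighbouring ring atoms.

B: And the substituent?

A: The aryl ring stays on C7 on both sides of the arrow, and its nitro group stands meta to that link. The bonds of the aryl ring and the nitro group stay as drawn.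

B: Which hydrogens stay where they are?

A: C2, C9 and C3 each keep their one hydrogen on both sides.

B: Energies are electronic, at B3LYP-D3(BJ)/def2-SVP; the barrier is counted from the minimum at the reactant end of the path; each number in a solvent rests on single points at the gas-phase geometries and is set against the gas phase; 0.5 kcal/mol or less counts as about the same.

A: The calculation finds a barrier of 23.3 kcal/mol in the gas phase.

B: With the conductor-like model, acetonitrile lowers the barrier by 1.0 kcal/mol; toluene lowers it by 0.5 kcal/mol: the second counts as about the same as in the gas phase.

A: With SMD, acetonitrile lowers the barrier by 1.7 kcal/mol; toluene lowers it by 0.8 kcal/mol.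

B: Between the conductor-like model and SMD the barrier differs most for acetonitrile: by 0.7 kcal/mol, SMD's being the lower.

A: The charges are IAO charges.

B: The named atoms are the ring carbons C7, C2, C9, C3 and C6 and the hydrogen H7; at them H7-C6 forms, H7-C7 breaks, C7-C2 and C9-C3 rise to double bonds, and C2-C9 and C3-C6 drop to single bonds.

A: Signs aside, the named atoms bear 0.18 e more charge at the transition state than at the reactant end of the path.

B: Take the 2,962 steps computed alike whose named atoms bear over 0.10 e more charge, signs aside, at the transition state: in every 100 of them acetonitrile in the conductor-like model lowers the barrier in 71, leaves it about the same in 20 and raises it in 9; this step is among the 71 with the lower barrier; in SMD acetonitrile lowers this step's barrier.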